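`CC(C)(C)O[C:1]1=[C:10](C(F)(F)F)[O:8][C:5](=[O:3])[C:6]1=[O:2]`

Start with what hangs on the ring. C1 carries a tert-butoxy group, joined through its oxygen, and C10 carries a trifluoromethyl group. C1 and C10 are the two ends of the one carbon-carbon double bond in the ring. The reaction as drawn is `CC(C)(C)O[C:1]1=[C:10](C(F)(F)F)[O:8][C:5](=[O:3])[C:6]1=[O:2]>>CC(C)(C)O[C:1]([C:10](C(F)(F)F)=[O:8])=[C:6]=[O:2].[C-:5]#[O+:3]`. The step drawn here, read from left to right, is a loss of carbon monoxide from a furan-2,3-dione to an alpha-oxoketene.

The starting molecule is a five-membered ring with a single oxygen among its ring atoms. Walk around it: C1, C10, O8, C5, C6, and back to C1. O8 is the ring oxygen, bonded to C10 on one side and C5 on the other. C5 and C6 are neighbouring carbonyl carbons: C5 bears O3 and C6 bears O2, each by a drawn double bond. C5 carries no group beyond O3 and its two ring neighbours. The carbonyl at C6 stands right beside C1, the carbon with the tert-butoxy group, and the trifluoromethyl group on C10 stands right beside the ring oxygen O8.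

One molecule goes in and two come out. Two bonds break and none forms. O8-C5 breaks and C5-C6 breaks, and these two cuts take C5 and its O3 out of the ring. That fragment leaves as carbon monoxide, `[C-:5]#[O+:3]`, and C5-O3 goes from the double bond drawn in the ring to the triple bond drawn in the product. What remains is an open chain, `CC(C)(C)O[C:1](=[C:6]=[O:2])[C:10](=[O:8])C(F)(F)F`. In it O8-C10 rises to a double bond, so the old ring oxygen ends up as a ketone oxygen on C10, with the trifluoromethyl group still on that same carbon. C1-C10 drops to a single bond. C6-C1 rises to a double bond, so C6 ends up between C1 and O2, with a double bond drawn to each. C1 keeps its tert-butoxy group and has C10 and C6 as its other two partners.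

Counted from the minimum at the reactant end of the path, the energies are electronic, at B3LYP-D3(BJ)/def2-SVP in the gas phase; how far a bond has come is measured by the share made of its change in Wiberg bond order from end to end of the path. This step's barrier is 29.9 kcal/mol and its reaction energy +20.7 kcal/mol. At the saddle point O8-C5 measures 2.17 Å (bond order 0.18) and C5-C6 measures 2.08 Å (bond order 0.35). The 158 steps of its class, computed alike, have a median of 69% for how far the two breaking bonds have come at the saddle point, and eight of ten lie between 65% and 74%; here it is 71% on the mean: this step lies inside that span. Of these steps the half with a reaction energy of +18.8 kcal/mol or under has its saddle points at a median of 67%, the other half at 72%: in this class the bonds have come less far at the saddle points of the less uphill steps; this step is of the more uphill half. Beside two other classes computed alike, from the most downhill on, each with its median reaction energy and the median of how far the bonds have come at its saddle points: a 1,3-dipolar cycloaddition of a sulfine (a thiocarbonyl oxide) to an alkyne, 405 steps: -57.5 kcal/mol, 30%; a [3,3]-sigmatropic rearrangement of an allylic cyanate or thiocyanate to an isocyanate or isothiocyanate, 162 steps: -29.8 kcal/mol, 38%; this step's class, 158 steps: +18.8 kcal/mol, 69%. Of every 100 steps of this step's class 78 have the bond in O8-C5's place further along at the saddle point, 0 the one in C5-C6's place, and in 22 the two are level or no call can be made; in this step O8-C5 is the further along. On a next step of this step's class allow for 5 points to either side of the class's median: eight of ten or more of its steps lie within that; less far the less uphill that next step is. At the more reliable ωB97M-V/def2-TZVP the median reaction energy for the 1,3-dipolar cycloaddition of a sulfine to an alkyne would be about -50 kcal/mol in place of -57.5 kcal/mol.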